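At the reactant end of the path two separate molecules lie side by side in a complex: `CC[CH:3]=[N+:1]=[N-:6]` and `CN(C)[CH:7]=[CH2:8]`. In the diazo compound C3 carries an ethyl group and one hydrogen and is drawn with a double bond to N1, which bears the formal positive charge; N1 is in turn drawn with a double bond to the terminal N6, which bears the formal negative charge. In the enamine C7 carries the dimethylamino group and is doubly bonded to the methylene carbon C8. The product is `CC[C@H:3]1[N:1]=[N:6][C@H:7](N(C)C)[CH2:8]1`, a ring of five atoms in which C3, N1, N6, C7 and C8 are all members. Comparing the two sides of the equation gives the list of changes. C3-C8 forms and N6-C7 forms, so the ring closes at both ends of the three-atom unit. C3-N1 drops to a single bond, and C8-C7 drops to a single bond. The nitrogen-nitrogen link is drawn double on both sides. The ethyl group on C3 and the dimethylamino group on C7 are spectators as far as connectivity goes, and both carbons become stereocentres in the ring.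

Several things are left open by the drawings. Where on the path does the energy reach its maximum, and how high is it? How long are the two new bonds at that point? Do the bond changes run through in a single sweep or with a pause between them?

Some conventions are needed to follow the path: bond orders are Wiberg bond orders in the IAO basis, and the level is B3LYP-D3(BJ)/def2-SVP in the gas phase and the energies are given in electronic energy, unless something else is named; a barrier is counted from the complex of the two partners. The course of the bond changes comes next: along the path the bonds change in one stage. In the transition state the reacting atoms form a ring of five atoms, and the two contacts that close this ring are the quantities to watch there. As for its position, the transition state lies at 33% of the stretch of the path in which the bonds change, and judged by how far the bond changes have come, the transition state is early. The geometry is this: at 33% of the stretch of the path in which the bonds change the electronic energy at B3LYP-D3(BJ)/def2-SVP in the gas phase is 18.4 kcal/mol above the complex of the two partners, with C3-C8 at 2.17 Å (bond order 0.38), N6-C7 at 2.47 Å (0.24). The climb comes out as a barrier of 18.4 kcal/mol in electronic energy above the complex of the two partners at B3LYP-D3(BJ)/def2-SVP in the gas phase. A single-point energy on the same geometries yields a barrier of 21.1 kcal/mol in electronic energy above the complex of the two partners at ωB97M-V/def2-TZVP//B3LYP-D3(BJ)/def2-SVP in the gas phase.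

Beyond the saddle point the question is where each new bond passes the midpoint of its change. For the carbon-carbon contact, C3-C8 is half changed at 39% of the stretch of the path in which the bonds change. For the nitrogen-carbon contact, N6-C7 is half changed at 54% of that stretch.

What remains is the product end of the path, where the ring of the drawn product is to be compared with the distances actually reached. The two lengths to look at are again those between C3 and C8 and between N6 and C7, along with the energy relative to the starting complex. Close to the end of the stretch, at 96% of the stretch of the path in which the bonds change the electronic energy at B3LYP-D3(BJ)/def2-SVP in the gas phase is 18.2 kcal/mol below the complex of the two partners, with C3-C8 at 1.56 Å (bond order 0.98), N6-C7 at 1.70 Å (0.81).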